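Let us start with the bonds in `C[Si](C)(C)[CH:9]=[N+:6]=[N-:2].CO[C:8]#[CH:7]>>CO[C:8]1=[CH:7][N:2]=[N:6][C@@H:9]1[Si](C)(C)C`. C9-C8 forms, and N2-C7 forms. C9-N6 drops to a single bond. C8-C7 is the triple bond of the alkyne on the left and a double bond in the ring on the right. The ring as drawn has five atoms: C8, C7, N2, N6 and C9. C8 carries the methoxy group, C7 a hydrogen, and C9 the trimethylsilyl group and a hydrogen.

The step drawn here, read from left to right, is a 1,3-dipolar cycloaddition of a diazo compound to an alkyne.

The saddle point and the minima on both sides are optimised at B3LYP-D3(BJ)/def2-SVP, in the gas phase, and each further level is a single point on those geometries. Two things are open on our board. How high is the barrier at the geometry's own level? And how far from that number does each other level put it? Unless something else is named, barriers are counted from the separated molecules and given in electronic energy, in the gas phase, at B3LYP-D3(BJ)/def2-SVP.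

Our starting number is a barrier that comes to 11.1 kcal/mol above the separated molecules, in electronic energy at B3LYP-D3(BJ)/def2-SVP in the gas phase. For the whole step, from one side of the arrow to the other, we write down a reaction energy of -65.0 kcal/mol between the separate, relaxed molecules of the two sides, in electronic energy at B3LYP-D3(BJ)/def2-SVP in the gas phase.

We take the other levels in the order of their names, one functional after another and one basis set after another. Opening the series, the calculation offers a barrier that comes to 18.9 kcal/mol above the separated molecules, in electronic energy at B3LYP/def2-SVP//B3LYP-D3(BJ)/def2-SVP in the gas phase. Beside it we note a reaction energy of -57.0 kcal/mol between the separate, relaxed molecules of the two sides, in electronic energy at B3LYP/def2-SVP//B3LYP-D3(BJ)/def2-SVP in the gas phase. How far is that barrier from our starting number? In electronic energy in the gas phase, the change from B3LYP-D3(BJ)/def2-SVP to B3LYP/def2-SVP//B3LYP-D3(BJ)/def2-SVP raises the barrier, counted from the separated molecules, by 7.8 kcal/mol.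

Now a new name goes on the board, with its first basis set. Here the step carries a barrier that comes to 13.1 kcal/mol above the separated molecules, in electronic energy at M06-2X/6-31G(d)//B3LYP-D3(BJ)/def2-SVP in the gas phase. Next to that goes a reaction energy of -69.7 kcal/mol between the separate, relaxed molecules of the two sides, in electronic energy at M06-2X/6-31G(d)//B3LYP-D3(BJ)/def2-SVP in the gas phase. And the distance from our starting number? In electronic energy in the gas phase, the change from B3LYP-D3(BJ)/def2-SVP to M06-2X/6-31G(d)//B3LYP-D3(BJ)/def2-SVP raises the barrier, counted from the separated molecules, by 2.0 kcal/mol.

The next level keeps that name and changes the basis set. What do we write this time? We have a barrier that comes to 17.2 kcal/mol above the separated molecules, in electronic energy at M06-2X/def2-TZVP//B3LYP-D3(BJ)/def2-SVP in the gas phase. The line below it reads as a reaction energy of -60.8 kcal/mol between the separate, relaxed molecules of the two sides, in electronic energy at M06-2X/def2-TZVP//B3LYP-D3(BJ)/def2-SVP in the gas phase. We ask the same question of this barrier. In electronic energy in the gas phase, the change from B3LYP-D3(BJ)/def2-SVP to M06-2X/def2-TZVP//B3LYP-D3(BJ)/def2-SVP raises the barrier, counted from the separated molecules, by 6.1 kcal/mol.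

One more name remains, again with two basis sets. With the first of them we arrive at a barrier that comes to 15.8 kcal/mol above the separated molecules, in electronic energy at ωB97X-D/6-311+G(d,p)//B3LYP-D3(BJ)/def2-SVP in the gas phase. For the whole step we add a reaction energy of -66.5 kcal/mol between the separate, relaxed molecules of the two sides, in electronic energy at ωB97X-D/6-311+G(d,p)//B3LYP-D3(BJ)/def2-SVP in the gas phase. Where does this barrier stand against our starting number? In electronic energy in the gas phase, the change from B3LYP-D3(BJ)/def2-SVP to ωB97X-D/6-311+G(d,p)//B3LYP-D3(BJ)/def2-SVP raises the barrier, counted from the separated molecules, by 4.7 kcal/mol.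

That leaves the last level on our list. The step here carries a barrier that comes to 18.0 kcal/mol above the separated molecules, in electronic energy at ωB97X-D/def2-TZVP//B3LYP-D3(BJ)/def2-SVP in the gas phase. Under it we put a reaction energy of -64.2 kcal/mol between the separate, relaxed molecules of the two sides, in electronic energy at ωB97X-D/def2-TZVP//B3LYP-D3(BJ)/def2-SVP in the gas phase. One question is left, the distance of this final barrier from our starting number. In electronic energy in the gas phase, the change from B3LYP-D3(BJ)/def2-SVP to ωB97X-D/def2-TZVP//B3LYP-D3(BJ)/def2-SVP raises the barrier, counted from the separated molecules, by 6.9 kcal/mol.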